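I start with what is drawn. The reactant is `[H]/N=C1\O[CH2:4][C@H:5]2[CH2:2][C@@H:1]12`. It holds a five-membered ring fused to a cyclopropane. C1 and C5 are the two fusion carbons, and C2 is the methylene tip of the three-membered ring. C1 carries H1 and sits next to the imine carbon. C4 is a methylene carbon beside the ring oxygen, and it carries H4. C4 is bonded to C5, and C5 to C1.

Now the bonds. C1-H1 breaks. C4-H4 breaks. H4-H1 forms, and dihydrogen leaves. What stays is `[NH-]C1=[C:1]2[CH2:2][C@@H:5]2[CH:4]=[O+]1`, drawn with a negative nitrogen and a positive oxygen. The reacting atoms H1, C1, C5, C4 and H4 make a ring of five atoms at the transition state.

What would one expect from the structures alone? The forecaster reasoned that the two hydrogens would meet in a geometry of poor overlap between the breaking bonds and the forming one. It reasoned that H4 should be hydridic next to the oxygen lone pairs, and that H1 should be somewhat acidic next to the imine carbon. The forecaster thought that this polarization would help only slightly. The forecaster argued that the bond from the cyclopropane carbon to hydrogen should be a strong one, and that the charged product should cost a great deal. So a very high barrier was expected. The forecaster judged that the charge-separated product would be an unfavorable end point, so it expected a late transition state. It expected C1-H1 to stretch before H4-H1 became established. The forecaster pictured a single saddle, and it expected no separate hydride and proton transfers.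

I need conventions before I walk the path. For the energies, the level is B3LYP-D3(BJ)/def2-SVP in the gas phase and the energies are given in electronic energy, unless something else is named; a barrier is counted from the minimum at the reactant end of the path. For the bonds, charges are IAO charges and bond orders are Wiberg bond orders in the IAO basis.

I enter on the reactant side and look at the three bonds to hydrogen. The calculation gives a point there: 21% into the stretch of the path in which the bonds change, the electronic energy at B3LYP-D3(BJ)/def2-SVP in the gas phase stands at 111.2 kcal/mol above the minimum at the reactant end of the path; H4-H1 is 1.32 Å long (bond order 0.16), C1-H1 is 1.36 Å long (0.75), C4-H4 is 1.48 Å long (0.71).

Where is the saddle? According to the calculation, the transition state lies at 40% of the stretch of the path in which the bonds change. On its position: the blind forecast that the transition state would be late does not hold: judged by how far the bond changes have come, the transition state is central.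

How high is it? The calculation gives a 124.7 kcal/mol barrier in electronic energy above the minimum at the reactant end of the path at B3LYP-D3(BJ)/def2-SVP in the gas phase. A single point on the same geometry gives a 129.7 kcal/mol barrier in electronic energy above the minimum at the reactant end of the path at ωB97M-V/def2-TZVP//B3LYP-D3(BJ)/def2-SVP in the gas phase. On the height: the blind forecast of 95.0 kcal/mol for the barrier in electronic energy above the minimum at the reactant end of the path at B3LYP-D3(BJ)/def2-SVP in the gas phase came out 29.7 kcal/mol too low.

Next I ask how the bond changes are placed along the path. The calculation finds that C1-H1 reaches half of its change at 38% of the stretch of the path in which the bonds change, and that H4-H1 reaches half of its change at 41% of that stretch. On the sequence: the blind forecast that C1-H1 would change before H4-H1 along the path does not hold: along the path C1-H1 and H4-H1 change together.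

I move on to the product end. There I look at the distance between the two hydrogens and at what holds them to carbon. In the calculation, 96% into the stretch of the path in which the bonds change, the electronic energy at B3LYP-D3(BJ)/def2-SVP in the gas phase stands at 103.6 kcal/mol above the minimum at the reactant end of the path; H4-H1 is 0.77 Å long (bond order 0.92), C1-H1 is 2.05 Å long (0.06), C4-H4 is 2.24 Å long (0.03).

One question is left: does the path show one event or several? On the shape of the path: the blind forecast that the path would run in one stage holds: the path runs in one stage.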